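In `C=C[CH:1]([NH2:3])[CH3:5].O=[C:8]=[NH:2]>>[H]/[N:3]=[CH:1]\C=C.O=[C:8]([NH2:2])[CH3:5]`, the carbon C1 bears a vinyl group, the methyl group of C5, the amino group of N3 and one hydrogen. The steps classed with this one are steps that start from two molecules, taken from a public data set and computed anew; they share one pattern of bonds with it: a carbon-carbon bond forms, a hydrogen-nitrogen bond forms, a carbon-carbon bond breaks, a hydrogen-nitrogen bond breaks, a carbon-nitrogen single bond becomes a double bond and a carbon-nitrogen double bond becomes a single bond. Membership goes by the changing bonds and by which of them share an atom, not by what else the molecules bear; the largest member has 10 non-hydrogen atoms.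

What are the two molecules? The first is a primary amine, whose nitrogen N3 holds H3 and one further hydrogen. The second is isocyanic acid, with C8 double-bonded to oxygen and to N2, and with N2 bearing one hydrogen. Neither molecule is drawn with a formal charge.

Which bonds change? The methyl carbon C5 moves from C1 to C8: C5-C1 breaks and C5-C8 forms. The hydrogen H3 moves from N3 to N2: H3-N3 breaks and N2-H3 forms. C1-N3 rises to a double bond, and C8-N2 drops to a single bond. At the saddle point the reacting atoms C1, N3, H3, N2, C8 and C5 form a ring of six atoms.

What is new in the products? One product is an imine, in which N3 bears one hydrogen and C1 bears one hydrogen and the vinyl group. The other is acetamide, in which C8 now bears the methyl group, and N2 is an amide nitrogen with two hydrogens, the former H3 among them.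

The two barriers told here count from the separated molecules; in this class two molecules meet at the saddle point; all at B3LYP-D3(BJ)/def2-SVP in the gas phase, the geometries and harmonic frequencies too. The energy that vibrations keep at absolute zero, the zero-point energy, differs between starting point and saddle point: that difference is added to the electronic barrier. This step has an electronic barrier of 60.9 kcal/mol; with zero-point energy it stands at 60.8 kcal/mol: a correction of -0.1 kcal/mol. Counted over 91 of the class's steps, the correction has a median of -1.6 kcal/mol; the middle four fifths reach from -3.0 kcal/mol to -0.1 kcal/mol; the step told here lies at the upper end of that range. An estimate for a further step of the class: its electronic barrier with 1.6 kcal/mol taken off, give or take 1.5 kcal/mol; at least four counted steps in five bear that out. Here: 59.3 kcal/mol with the median correction, 60.8 kcal/mol by the calculation: 1.5 kcal/mol apart, inside the margin. This step's electronic barrier is better taken from ωB97M-V/def2-TZVP, which on the same geometries gives 69.2 kcal/mol.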